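`[CuH:1]<-1(<-[CH:4](=[CH2:3]1)Cc1ccc(OC(/C=C/c2ccc(Cl)cc2)=O)c(OC)c1)<-[C]1N(C=CN1c1c(cc(C)cc1C)C)c1c(C)cc(C)cc1C`

The organic partner, an allyl arene, sits side-on on Cu1 through C3 and C4 of its terminal alkene: `[CuH:1]<-1(<-[CH:4](=[CH2:3]1)Cc1ccc(OC(/C=C/c2ccc(Cl)cc2)=O)c(OC)c1)<-[C]1N(C=CN1c1c(cc(C)cc1C)C)c1c(C)cc(C)cc1C>>[Cu:1]([CH2:3][CH2:4]Cc1cc(c(cc1)OC(/C=C/c1ccc(Cl)cc1)=O)OC)<-[C]1N(c2c(cc(cc2C)C)C)C=CN1c1c(cc(C)cc1C)C`. The methylene on C4 leads to a benzene ring that bears a methoxy group and, beside it, a chlorocinnamate ester, whose own alkene lies between the carbonyl and a chlorophenyl ring. Cu1 also carries the hydrogen H1. At the start Cu1 bears a dimesityl imidazolylidene carbene. What happens here is the shift of a hydride from copper to the inner carbon of a bound alkene. As the drawing has it, C4-H1 forms, and Cu1-H1 and Cu1-C4 break. The end form is an alkyl copper, with Cu1 on the terminal carbon C3. The origin of the geometries and energies is OrbMol v2, which is a neural network potential; it was trained to reproduce ωB97M-V/def2-TZVPD, and a small network, taught at that level on copper hydride insertions that leave copper on the inner carbon and on like steps at other metals, but on none that leave copper on the end carbon, corrected both geometries and energies.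

The drawing leaves several matters open. Which spin state does the complex occupy along the step? The complex was taken as a singlet throughout. Does the opposite placing of copper and hydrogen on the alkene enter here? The direction of addition was set by the drawing and not found by the calculation, and the direction with Cu1 on C4 is not told here. Does the cinnamate alkene or the ester compete for H1? No other reactive group of the molecule was tried.

How does the shape develop on the way up, starting with the bond to H1? Cu1-H1 is 1.57 Å at the outset and 1.61 Å at the top. How far has H1 come towards C4? C4-H1 reads 1.61 Å at the top, and Cu1-C4 goes from 2.04 Å at the outset to 2.02 Å at the top. What happens within the alkene? C4-C3 is 1.38 Å at the outset and 1.45 Å at the top. What of the geometry at the finish? No bond lengths are given for the end, as too few were checked.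

What does the climb cost, and where does the step end? Counting starts at the starting minimum, with gas-phase electronic energy. The step passes over a 13.3 kcal/mol barrier. The barrier rests on a single starting conformer. The electronic energies contain no zero-point energy, while a hydrogen moves in this step. Counted from the start, the final form is 22.9 kcal/mol lower, leaving a barrier of 36.2 kcal/mol for the way back.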